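Which groups sit on the reacting atoms? The reaction as drawn is `CCC(=O)[N-:4][N+:3](C)=[CH2:5].OC[C:9]#[CH:1]>>CCC(=O)[N:4]1[N:3](C)[CH2:5][C:9](CO)=[CH:1]1`. The first molecule has a chain of three atoms: N4 carries a propanoyl group and a formal negative charge, N3 carries a methyl group and a formal positive charge, and C5 is a methylene end, double-bonded to N3. The second molecule is an alkyne. Its inner carbon C9 carries a hydroxymethyl group, and C1 at the end of the chain carries one hydrogen.

Which bonds change? Two bonds form, C5-C9 and N4-C1. C5-N3 drops to a single bond, and C9-C1 is a double bond in the product. The product holds a five-membered ring with both nitrogens in it, and the formal charges are gone. As drawn, from left to right, this step is a 1,3-dipolar cycloaddition of an azomethine imine to an alkyne.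

How hard should the climb be? The forecaster reasoned that the acyl group on N4 draws the negative charge into the carbonyl. That should leave the dipole less reactive and should raise its barrier. The forecaster judged the hydroxymethyl group on C9 a weak substituent. It expected only mild resistance from that group.

How much energy should the step release? The forecaster reasoned that two pi bonds are traded for two sigma bonds. It reasoned that one of the pi bonds belongs to a triple bond. It expected an alkyne to release more energy than an alkene would.

What does the calculation say about the climb? The level is ωB97M-V/def2-TZVP//B3LYP-D3(BJ)/def2-SVP in the gas phase, the energies are given in electronic energy and a barrier is counted from the separated molecules, unless something else is named. The step has to pass a 12.6 kcal/mol barrier in electronic energy above the separated molecules at ωB97M-V/def2-TZVP//B3LYP-D3(BJ)/def2-SVP in the gas phase. The blind forecast of 15.0 kcal/mol for the barrier in electronic energy above the separated molecules at ωB97M-V/def2-TZVP//B3LYP-D3(BJ)/def2-SVP in the gas phase came out 2.4 kcal/mol too high.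

What do other levels make of the same saddle point and the same minima? The barrier in electronic energy above the separated molecules in the gas phase, always with the saddle point and the minima on both sides as optimised at B3LYP-D3(BJ)/def2-SVP, comes to 7.7 kcal/mol at B3LYP-D3(BJ)/def2-SVP, 14.8 kcal/mol at B3LYP/6-31G(d), 10.8 kcal/mol at B3LYP-D3(BJ)/def2-TZVP, 13.3 kcal/mol at ωB97X-D/def2-TZVP and 12.6 kcal/mol at ωB97M-V/def2-TZVP. Each shift can be taken against the level of the geometry. Keeping that functional, going from B3LYP-D3(BJ)/def2-SVP to B3LYP-D3(BJ)/def2-TZVP//B3LYP-D3(BJ)/def2-SVP, in electronic energy in the gas phase, raises the barrier, counted from the separated molecules, by 3.1 kcal/mol. Changing the functional as well, going from B3LYP-D3(BJ)/def2-SVP to ωB97X-D/def2-TZVP//B3LYP-D3(BJ)/def2-SVP, in electronic energy in the gas phase, raises the barrier, counted from the separated molecules, by 5.6 kcal/mol. Finally, going from B3LYP-D3(BJ)/def2-SVP to B3LYP/6-31G(d)//B3LYP-D3(BJ)/def2-SVP, in electronic energy in the gas phase, raises the barrier, counted from the separated molecules, by 7.1 kcal/mol.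

Where does the step lead? The step has a -59.6 kcal/mol reaction energy in electronic energy between the minima at the two ends of the path at ωB97M-V/def2-TZVP//B3LYP-D3(BJ)/def2-SVP in the gas phase. It also has a -59.9 kcal/mol reaction energy in electronic energy between the minima at the two ends of the path at B3LYP-D3(BJ)/def2-SVP in the gas phase. The calculation adds a -65.5 kcal/mol reaction energy in electronic energy between the separate, relaxed molecules of the two sides at ωB97M-V/def2-TZVP//B3LYP-D3(BJ)/def2-SVP in the gas phase. The blind forecast of -46.0 kcal/mol for the reaction energy in electronic energy between the separate, relaxed molecules of the two sides at ωB97M-V/def2-TZVP//B3LYP-D3(BJ)/def2-SVP in the gas phase came out 19.5 kcal/mol too high.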